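`CO[C@@:11]12[CH:1]=[CH:6][C@@H:9]([O:5][C:8]1=O)[CH:3]=[C:2]2C>>CO[c:11]1[cH:1][cH:6][cH:9][cH:3][c:2]1C.O=[C:8]=[O:5]`

`C[C:2]1=[CH:3][C@H:9]2[O:5][C:8](=O)[C@:11]1(C(F)(F)F)[CH:1]=[CH:6]2>>O=[C:8]=[O:5].C[c:2]1[c:11](C(F)(F)F)[cH:1][cH:6][cH:9][cH:3]1`

The pair shown is made of two reactions of a single class: from left to right as drawn, a retro-Diels-Alder loss of carbon dioxide from the bicyclic adduct of a 2-pyrone and an alkyne each time.

Both members share one skeleton on the left-hand side: a single bicyclic molecule with bridgeheads C11 and C9, joined by three two-atom bridges. One bridge is C1-C6, drawn double. Another is C2-C3, also drawn double, with a methyl group on C2, and C2 is the atom bonded to C11. The third is the ester link C8-O5, with C8 bonded to C11 and O5 bonded to C9; C8 also carries a carbonyl oxygen. The right-hand side of each reaction is two molecules: carbon dioxide, made of C8, O5 and that carbonyl oxygen, and a benzene ring of C11, C1, C6, C9, C3 and C2. Two bonds break, C11-C8 and C9-O5. O5-C8 rises to a double bond. C11-C1, C11-C2, C6-C9 and C9-C3 gain double-bond character in the benzene ring, and C1-C6 and C2-C3, drawn double on the left, are ring bonds of it on the right. The one changed group stands on C11: methoxy in the methoxy member, trifluoromethyl in the trifluoromethyl member. On the left it sits directly on C11, an atom whose bond to C8 breaks. On the right it is a substituent on the ring carbon C11, beside the methyl-bearing C2.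

The reaction energies compared are electronic ones, from the single level B3LYP-D3(BJ)/def2-SVP; the four numbers rest on the structures optimised in the gas phase; one definition serves both members: right-hand side less left-hand side, taken between the separate, relaxed molecules of the two sides; lower means more negative or less positive, and a lower member is named only where the two differ by more than 1.0 kcal/mol.

The reaction energies in the gas phase are -51.5 kcal/mol (the methoxy member) and -48.8 kcal/mol (the trifluoromethyl member), so that the methoxy member lies 2.7 kcal/mol lower.

In a conductor-like polarizable continuum model of toluene the methoxy member shows a reaction energy of -50.4 kcal/mol, the trifluoromethyl member one of -47.2 kcal/mol: the methoxy member is lower in reaction energy by 3.2 kcal/mol.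

The difference, the trifluoromethyl member's reaction energy less the methoxy member's, is itself a reaction energy: that of a formal exchange, the trifluoromethyl member's reaction run forwards and the methoxy member's run backwards.

The shifts from the gas phase to the conductor-like model of toluene are +1.1 kcal/mol (the methoxy member) and +1.6 kcal/mol (the trifluoromethyl member); the difference reads +2.7 kcal/mol in the gas phase and +3.2 kcal/mol in the conductor-like model of toluene and so changes by 0.5 kcal/mol.

For 326 pairs from 245 reactions of the class, 0.1 kcal/mol is the median size of a difference's change, 1.6 kcal/mol that of a reaction energy's shift; in eight pairs out of ten the change is 0.3 kcal/mol or less; ranking is possible in the gas phase for 247 pairs: in the conductor-like model of toluene the ranking comes out the same in 239, opposite in none, too close to call in 8; this pair is part of that count.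

If a further pair from the class is to be judged, the difference in the gas phase is kept as the estimate in the conductor-like model of toluene, with 0.3 kcal/mol either way covering eight cases out of ten; in 239 of the 247 ranked pairs the lower member stays the same; for a single reaction energy the median shift is 1.6 kcal/mol, two times the difference's 0.1 kcal/mol or more; whether the continuum model is right in itself, these counts do not say.

The rule, applied to this pair, misses by 0.5 kcal/mol, outside the 0.3 kcal/mol allowed; the methoxy member stays the lower member, in the gas phase and in the conductor-like model of toluene.

How often such an estimate holds was counted on some computed cases of the class; for further cases it may hold less often.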